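The bonds to track in `Cl[C:9][CH2:1]Cc1ccccc1>>Cl/[CH:9]=[CH:1]\Cc1ccccc1` are H1-C9, which forms, and H1-C1, which breaks. The step drawn here, read from left to right, is a 1,2-shift of hydrogen in a singlet carbene. I read the left side again. C9 carries the chlorine and is bonded to C1, and that is all it carries. C1 carries H1, a second hydrogen and the benzyl group. On the right, C9 holds the chlorine and the former H1, and C1 holds one hydrogen and the benzyl group. So H1 travels from C1 to its neighbour C9, and C1-C9 rises to a double bond. The phenyl ring and the methylene between it and C1 are drawn alike on both sides, and I leave them alone.

Now the questions I have to settle. How high is the saddle point that H1 crosses? From where do I count that height: the reactant at its lowest located minimum, or the minimum at the reactant end of the path? And if I keep the geometries and swap the level, what number comes out each time? I want each barrier stated with its own zero and its own level.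

I need an energy now, and I fix the terms before I quote one: barriers are counted from the reactant at its lowest located minimum; unless something else is named they are given in electronic energy, in the gas phase, at ωB97M-V/def2-TZVP//B3LYP-D3(BJ)/def2-SVP. On those terms the calculation finds a barrier in electronic energy above the reactant at its lowest located minimum at ωB97M-V/def2-TZVP//B3LYP-D3(BJ)/def2-SVP in the gas phase that comes to 8.6 kcal/mol. I write that down and turn to the other starting point. The minimum at the reactant end of the path is a zero of its own. Counting from it, I get a barrier in electronic energy above the minimum at the reactant end of the path at ωB97M-V/def2-TZVP//B3LYP-D3(BJ)/def2-SVP in the gas phase that comes to 7.8 kcal/mol. Both numbers belong to one saddle point, and I keep both.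

Next, the level. The geometries stay fixed now, and only the energy evaluated on them is new. On the geometries optimised at B3LYP-D3(BJ)/def2-SVP, the saddle point's and those of the minima on both sides, the barrier in electronic energy above the reactant at its lowest located minimum in the gas phase comes to 8.6 kcal/mol at B3LYP-D3(BJ)/def2-SVP, 11.1 kcal/mol at B3LYP/6-31G(d), 9.1 kcal/mol at M06-2X/6-31G(d), 6.8 kcal/mol at PBE0-D3(BJ)/def2-SVP and 8.6 kcal/mol at ωB97M-V/def2-TZVP. That makes five numbers for one saddle point. I go through the comparisons one at a time, each against the level that produced the geometries. Taking the first comparison, set against B3LYP-D3(BJ)/def2-SVP, B3LYP/6-31G(d)//B3LYP-D3(BJ)/def2-SVP raises the barrier, counted from the reactant at its lowest located minimum, by 2.5 kcal/mol, both in electronic energy in the gas phase. Taking the second, set against B3LYP-D3(BJ)/def2-SVP, M06-2X/6-31G(d)//B3LYP-D3(BJ)/def2-SVP moves the barrier, counted from the reactant at its lowest located minimum, by 0.5 kcal/mol, which counts as about the same, both in electronic energy in the gas phase. And for the third, set against B3LYP-D3(BJ)/def2-SVP, PBE0-D3(BJ)/def2-SVP//B3LYP-D3(BJ)/def2-SVP lowers the barrier, counted from the reactant at its lowest located minimum, by 1.8 kcal/mol, both in electronic energy in the gas phase.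

I go to the far end of the path now, at `Cl/C=C\Cc1ccccc1`. The step shows a -62.3 kcal/mol reaction energy in electronic energy between the minima at the two ends of the path at B3LYP-D3(BJ)/def2-SVP in the gas phase. It also shows a -59.6 kcal/mol reaction energy in electronic energy between the minima at the two ends of the path at ωB97M-V/def2-TZVP//B3LYP-D3(BJ)/def2-SVP in the gas phase.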